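`C[c:6]1[n:2][n:3][cH:5][n:10][n:9]1.[CH:8]#[CH:11]>>C[C@@:6]12[N:2]=[N:3][C@@H:5]([N:10]=[N:9]1)[CH:11]=[CH:8]2`

`C[c:6]1[n:2][n:3][cH:5][n:10][n:9]1.COB(OC)[C:11]#[CH:8]>>COB(OC)[C:11]1=[CH:8][C@:6]2(C)[N:2]=[N:3][C@H:5]1[N:10]=[N:9]2`

The two reactions drawn here belong to one class: read from left to right, each is a Diels-Alder reaction of an azine with an alkyne.

What stays the same in both reactions is the azine: a six-membered ring of four nitrogens and two carbons, read round as C6, N2, N3, C5, N10, N9, with a methyl group on C6 and a hydrogen on C5. The hydrogen member and the dimethoxyboryl member each bring this ring to an alkyne whose triple bond runs between C8 and C11, and C8 carries a hydrogen in both. Two bonds form, C6-C8 and C5-C11, and the alkyne spans the ring from C6 across to C5. No bond breaks outright in either drawing. In the azine, C6-N9, C6-N2, N3-C5 and N10-C5 each drop to a single bond, while N2-N3 and N9-N10 each rise to a double bond. C8-C11 drops to a double bond. The one change sits on C11: the hydrogen member has a hydrogen there, and its alkyne is plain acetylene, while the dimethoxyboryl member has a boron carrying two methoxy groups. That group stands directly on an atom that gains a new bond. Each product is a cage with C5 and C6 as bridgeheads, linked by three two-atom bridges: N2-N3, N9-N10 and C8-C11.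

All barriers here come from one level, B3LYP-D3(BJ)/def2-SVP, in the gas phase; both members' barriers are counted from the separated molecules; at 1.0 kcal/mol or less a gap counts as too close to call; no structure is optimised anew for the other kind of energy: geometries and harmonic frequencies are those of B3LYP-D3(BJ)/def2-SVP; 298.15 K and 1 atm, ideal gas, are the conditions of the free energies; two freely moving molecules have become one body at the saddle point, which trades translation and rotation for vibration, and the free energy counts this trade where the electronic energy does not.

The barriers in electronic energy are 14.2 kcal/mol for the hydrogen member and 11.1 kcal/mol for the dimethoxyboryl member; the gap is 3.1 kcal/mol, and the lower barrier is the dimethoxyboryl member's.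

In free energy the barrier is 27.7 kcal/mol for the hydrogen member and 26.5 kcal/mol for the dimethoxyboryl member, a gap of 1.2 kcal/mol with the dimethoxyboryl member as the lower.

Between electronic energy and free energy the two barriers move by +13.5 kcal/mol (the hydrogen member) and +15.4 kcal/mol (the dimethoxyboryl member); with its sign, as the dimethoxyboryl member's barrier less the hydrogen member's, the gap reads -3.1 kcal/mol and then -1.2 kcal/mol: a move of 1.9 kcal/mol.

Taking the counted pairs of the class together, 100 pairs of 84 reactions, the same change of the kind of energy moves a barrier by 13.5 kcal/mol in the median and a pair's gap by 1.2 kcal/mol, sizes without sign; eight of ten gaps move by 1.8 kcal/mol or less; of the 46 pairs whose gap is called in electronic energy, the order in free energy is the same in 28, the reverse in 1 and too close to call in 17; the class's count takes in this pair too.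

Turning to a further pair of the class, the gap in electronic energy stands for the gap in free energy, give or take 1.8 kcal/mol in eight cases of ten; a barrier by itself moves by 13.5 kcal/mol in the median, at least twice as far as a gap (1.2 kcal/mol); what is counted is what the change of the kind of energy does to a pair's gap, not the error of the harmonic treatment.

With 1.9 kcal/mol, the move of this pair's gap lies beyond the allowance of 1.8 kcal/mol; the dimethoxyboryl member has the lower barrier in electronic energy and in free energy alike: the order holds.

How often such an estimate holds was counted on some computed cases of the class; for further cases it may hold less often.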